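In `CCC[C@H:5]([CH:6]=[CH2:3])[S:7][C:2]#[N:1]>>CCC/[CH:5]=[CH:6]/[CH2:3][N:1]=[C:2]=[S:7]`, the carbon C5 carries a propyl group and the vinyl group of C6 and C3, and S7 links C5 to the cyano group of C2 and N1. The step drawn here, read from left to right, is a [3,3]-sigmatropic rearrangement of an allylic cyanate or thiocyanate to an isocyanate or isothiocyanate. The new bond N1-C3 forms and S7-C5 breaks, and the reacting atoms form a ring of six atoms at the transition state. C6-C3 drops to a single bond, C5-C6 rises to a double bond, C2-S7 rises to a double bond, and N1-C2 drops to a double bond. C5 keeps its propyl group in the product, and C3 ends as a methylene carbon on N1.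

The forecaster reasoned that the long, weak sulfur-carbon bond would break at little cost. It reasoned that bond breaking at sulfur would run ahead of bond formation at nitrogen, with some charge separation. The forecaster expected negative character on the thiocyanate fragment and allylic cation character on the hydrocarbon part. The propyl group on C5 should stabilise that cationic character a little, which would lower the barrier. For the energy of the whole step, the product should be the more stable isomer. The forecaster reasoned that the carbon-nitrogen bond would be stronger than the carbon-sulfur bond traded away. A trans-disubstituted internal double bond should also be more stable than the terminal vinyl group, and the step should release energy.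

Here, energies are given in electronic energy at ωB97M-V/def2-TZVP//B3LYP-D3(BJ)/def2-SVP in the gas phase and a barrier is counted from the reactant at its lowest located minimum, unless something else is named. For the climb to the saddle point, the calculation arrives at a 25.0 kcal/mol barrier in electronic energy above the reactant at its lowest located minimum at ωB97M-V/def2-TZVP//B3LYP-D3(BJ)/def2-SVP in the gas phase. On the height of that climb, the blind forecast of 23.0 kcal/mol for the barrier in electronic energy above the reactant at its lowest located minimum at ωB97M-V/def2-TZVP//B3LYP-D3(BJ)/def2-SVP in the gas phase proved 2.0 kcal/mol too low, which counts as a hit. The path itself begins at a minimum of its own, which gives a 25.3 kcal/mol barrier in electronic energy above the minimum at the reactant end of the path at ωB97M-V/def2-TZVP//B3LYP-D3(BJ)/def2-SVP in the gas phase.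

The same saddle point can also be read at other levels of theory. Level after level on the same structures (the saddle point and the minima on both sides, from B3LYP-D3(BJ)/def2-SVP), the barrier in electronic energy above the reactant at its lowest located minimum in the gas phase reads 16.8 kcal/mol at B3LYP-D3(BJ)/def2-SVP, 20.2 kcal/mol at PBE0-D3(BJ)/def2-TZVP, 24.4 kcal/mol at ωB97X-D/def2-TZVP and 25.0 kcal/mol at ωB97M-V/def2-TZVP. Against the level of the geometries, going from B3LYP-D3(BJ)/def2-SVP to PBE0-D3(BJ)/def2-TZVP//B3LYP-D3(BJ)/def2-SVP, in electronic energy in the gas phase, raises the barrier, counted from the reactant at its lowest located minimum, by 3.4 kcal/mol. Likewise, going from B3LYP-D3(BJ)/def2-SVP to ωB97X-D/def2-TZVP//B3LYP-D3(BJ)/def2-SVP, in electronic energy in the gas phase, raises the barrier, counted from the reactant at its lowest located minimum, by 7.6 kcal/mol.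

Now to where the step leads. The path closes with a reaction energy of -3.9 kcal/mol in electronic energy between the minima at the two ends of the path at ωB97M-V/def2-TZVP//B3LYP-D3(BJ)/def2-SVP in the gas phase. Next comes a reaction energy of -11.9 kcal/mol in electronic energy between the minima at the two ends of the path at B3LYP-D3(BJ)/def2-SVP in the gas phase. The step also shows a reaction energy of -4.8 kcal/mol in electronic energy between the reactant and the product, each at its lowest located minimum at ωB97M-V/def2-TZVP//B3LYP-D3(BJ)/def2-SVP in the gas phase. The blind forecast of -8.0 kcal/mol for the reaction energy in electronic energy between the reactant and the product, each at its lowest located minimum at ωB97M-V/def2-TZVP//B3LYP-D3(BJ)/def2-SVP in the gas phase proved 3.2 kcal/mol too low.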